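A: Where on the path from `C[C@H:5]1[CH:1]=[C:4](c2ccccc2F)[O:6]1>>C/[CH:5]=[CH:1]/[C:4](c1ccccc1F)=[O:6]` does the transition state lie?

B: As drawn, from left to right, this step is a four-electron ring opening of a 2H-oxete.

A: Begin with the drawing. The reactant is a four-membered ring. Its atoms run O6, C5, C1, C4 and back to O6. C5 carries the methyl group and a hydrogen, C1 carries one hydrogen, and C4 carries the fluorophenyl group and is double-bonded to C1.

B: And what must change to reach the open chain?

A: O6-C5 breaks. In the same step O6-C4 rises to a double bond, C1-C5 rises to a double bond, and C4-C1 drops to a single bond. No new bond links two atoms that were apart.

B: That leaves the questions. How long is the breaking bond at the top of the path? Do the other three bonds move along with it, or do they wait for it? And where does the charge go?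

A: Take the length. The optimised structures have O6-C5 measuring 1.48 Å at the reactant end of the path and O6-C5 measuring 1.97 Å at the transition state.

B: Length is one measure. What about the other three bonds?

A: By bond order is meant the Wiberg bond order in the IAO basis, by charge the IAO charge, at B3LYP-D3(BJ)/def2-SVP. O6-C5 has made 46% of its change in bond order at the transition state. The saddle point carries an O6-C5 bond order of 0.51, beside an O6-C4 bond order of 1.31, a C1-C5 bond order of 1.24 and a C4-C1 bond order of 1.46.

B: Where does that place it, and is there any intermediate stop along the way?

A: This is a central transition state, and along the path the bonds change in one stage.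

B: Which end of the breaking bond takes up electrons?

A: The calculation assigns a charge of -0.39 e on O6 at the reactant end of the path and a charge of -0.46 e on O6 at the transition state. The other end shows a charge of 0.13 e on C5 at the reactant end of the path and a charge of 0.11 e on C5 at the transition state.

B: Now the energy. How high is the climb, and where does the step end?

A: The level is ωB97M-V/def2-TZVP//B3LYP-D3(BJ)/def2-SVP in the gas phase and the energies are given in electronic energy, unless something else is named; a barrier is counted from the reactant at its lowest located minimum. The step has a barrier in electronic energy above the reactant at its lowest located minimum at ωB97M-V/def2-TZVP//B3LYP-D3(BJ)/def2-SVP in the gas phase that comes to 25.8 kcal/mol. Its end point lies at a reaction energy of -21.1 kcal/mol in electronic energy between the separate, relaxed molecules of the two sides at ωB97M-V/def2-TZVP//B3LYP-D3(BJ)/def2-SVP in the gas phase.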